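Start with the groups that sit on the reacting atoms, and read them off this reaction: `CC[C:5]#[N+:2][CH2-:1].C[C:3]#[C:9]c1c(F)c(F)c(F)c(F)c1F>>CC[C:5]1=[N:2][CH2:1][C:9](c2c(F)c(F)c(F)c(F)c2F)=[C:3]1C`. The step drawn here, read from left to right, is a 1,3-dipolar cycloaddition of a nitrile ylide to an alkyne. What do you see on the ylide, `[CH2-:1][N+:2]#[C:5]CC`? An ethyl group stands on C5, and C5 is joined by a triple bond to N2. N2 carries the formal positive charge and has C1 as its other neighbour, a methylene end with two hydrogens and the formal negative charge. And the alkyne, `C[C:3]#[C:9]c1c(F)c(F)c(F)c(F)c1F`? Its triple bond C3-C9 has a methyl group on C3 and a pentafluorophenyl group on C9, a benzene ring with a fluorine on each of its five free positions. Which atoms of the two molecules join? Two bonds form, C5-C3 and C1-C9, so the ethyl-bearing end of the ylide meets the methyl-bearing end of the alkyne, and the methylene end meets the carbon with the fluorinated ring. What becomes of the two triple bonds? You find C3-C9 drawn double in the product, the carbon-nitrogen triple bond of the ylide is drawn double as well, and the formal charges are gone. What is new in `CC[C:5]1=[N:2][CH2:1][C:9](c2c(F)c(F)c(F)c(F)c2F)=[C:3]1C`? A five-membered ring with one nitrogen in it. On that ring C5 bears the ethyl group, C3 the methyl group, C9 the pentafluorophenyl group and C1 its two hydrogens. On geometries from B3LYP-D3(BJ)/def2-SVP throughout: electronic energies in the gas phase, with barriers from the complex of the two partners. At M06-2X/def2-TZVP this step's barrier is 10.7 kcal/mol, at ωB97M-V/def2-TZVP 11.1 kcal/mol: a move by +0.4 kcal/mol. In its class, 61 steps computed alike, the same change comes to -0.1 kcal/mol in the median and to between -0.5 kcal/mol and +0.3 kcal/mol in eight of ten: this step lies over the upper end of that span. The class's median move, -0.1 kcal/mol, is slight, and the allowance is what counts; the ωB97M-V/def2-TZVP barrier of a next step computed alike is estimated from its M06-2X/def2-TZVP barrier by adding the class's median, and 0.4 kcal/mol is the allowance: no fewer than eight of ten counted steps lay within the allowance. This step's own two misses: 0.4 kcal/mol with nothing added, 0.5 kcal/mol with the median added (10.6 kcal/mol against 11.1 kcal/mol); the second is outside the allowance; on this step the median added makes the miss larger, not smaller. The 61 steps counted include this step.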